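Take the reaction as drawn, and look at what sits on and next to its reacting atoms: `FC(F)(F)O[C:5](/[CH:8]=[CH:4]/CCCC[CH:2]=[CH2:3])=[CH2:1]>>FC(F)(F)O[C:5]1=[CH:8][C@H:4]2CCCC[C@H:2]2[CH2:3][CH2:1]1`. The step drawn here, read from left to right, is an intramolecular Diels-Alder reaction.

What does C5 carry? A trifluoromethoxy group, joined through its oxygen, and C5 is also bonded to C1 and C8. C1 is a methylene end. C8 and C4 hold one hydrogen each, and C4 also carries a chain of four methylene groups. Where does that chain end? At C2, which holds one hydrogen and is double-bonded to C3, the other methylene end.

What is the molecule on the left? It is one open chain with two unsaturated parts: the diene C1, C5, C8, C4, with its double bonds at C5-C1 and C4-C8, and the alkene C2-C3, with the four methylene groups between them. And on the right? A bicyclic molecule of two six-membered rings that share the bond between C4 and C2. One ring runs through C5, C8, C4, C2, C3 and C1; the other consists of C4, C2 and the four methylene groups.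

Which bonds are new? You count two: C4-C2 forms and C1-C3 forms. What is gone? Three double bonds: C4-C8, C5-C1 and C2-C3 each drops to a single bond. Meanwhile C8-C5 rises to a double bond.

The energies are electronic, in the gas phase; each reaction energy is taken between the reactant and the product, each at its lowest located minimum; only the level of the energy changes: the geometries are those of B3LYP-D3(BJ)/def2-SVP. At B3LYP/def2-SVP this step's reaction energy is -35.9 kcal/mol; at B3LYP-D3(BJ)/def2-SVP it is -42.6 kcal/mol; that is a shift of -6.7 kcal/mol. In this class, with 360 steps counted, shifts run from -7.7 kcal/mol to -2.5 kcal/mol in eight cases of ten, with a median of -5.7 kcal/mol; this step is among those counted and lies inside that span. With a further step of this class in hand, the class's rule gives its reaction energy at B3LYP-D3(BJ)/def2-SVP as the one at B3LYP/def2-SVP less 5.7 kcal/mol, with a margin of 3.2 kcal/mol (how far the span above reaches from its median); the margin is on the shift between the two levels alone, not on how accurate either level is. This step by the rule: -35.9 kcal/mol less 5.7 kcal/mol comes to -41.6 kcal/mol; the calculation at B3LYP-D3(BJ)/def2-SVP has -42.6 kcal/mol, 1.0 kcal/mol away, inside the margin.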